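`[H]/N=[CH:4]/[NH:6]O`

The bonds of this step change in a ring of four atoms at the saddle point, C4, N6, H6 and H4, and the reaction as drawn is `[H]/N=[CH:4]/[NH:6]O>>[H][H].N=[C:4]=[N:6]O`. A hydrogen-hydrogen bond forms, a carbon-hydrogen bond breaks, a hydrogen-nitrogen bond breaks and a carbon-nitrogen single bond becomes a double bond: this pattern the step shares with the other members of its class, steps that start from one molecule, all from two public data sets, all recomputed at one level. The class takes in which changing bonds share an atom and leaves out all else in a structure; in size the members go up to 8 non-hydrogen atoms.

The reactant, `[H]/N=[CH:4]/[NH:6]O`, is an open chain of four non-hydrogen atoms: an unlabelled nitrogen, C4, N6 and a hydroxyl oxygen. It carries no formal charge, and the drawing has no ring in it. C4 is the only carbon, and it stands between the two nitrogens, with a double bond to the unlabelled nitrogen and a single bond to N6. The unlabelled nitrogen bears one hydrogen of its own. C4 bears one hydrogen, H4. N6 bears one hydrogen, H6, and the hydroxyl oxygen. H6 and H4 stand on directly bonded atoms, one on the carbon and one on the nitrogen.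

In this one step, C4-H4 breaks and N6-H6 breaks. H6-H4 forms as a new bond, and N6-C4 rises to a double bond. The products are the hydrogen molecule, `[H][H]`, and `N=[C:4]=[N:6]O`, an open chain in which C4 now bears no hydrogen and has a double bond to each nitrogen, while N6 bears only C4 and the oxygen.

In this class one molecule passes through the saddle point; its barriers here are measured from the minimum at the reactant end of the path, at B3LYP-D3(BJ)/def2-SVP, on that level's own geometries and harmonic frequencies, the gas ideal at 1 atm, 298.15 K. Zero-point energy, thermal enthalpy and entropy all change on the way up; the first two changes, and minus the temperature times the third, make the electronic barrier a free energy of activation. A correction of -7.7 kcal/mol leads from this step's barrier of 86.9 kcal/mol in electronic energy to 79.2 kcal/mol in free energy. By itself the entropy term is -0.5 kcal/mol: on one molecule's way to the saddle point, translation and nearly all rotation stay as they were. 50 of this class's steps give a median correction of -7.0 kcal/mol; their middle four fifths span -8.6 kcal/mol to -6.2 kcal/mol; the step told here lies inside that range. Taking 7.0 kcal/mol off the electronic barrier of each of these steps gave the one in free energy to within 1.6 kcal/mol in at least four cases in five: the margin to keep. Checked on this step itself: 79.9 kcal/mol from the rule, 79.2 kcal/mol from the calculation, a distance of 0.7 kcal/mol, inside the margin.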